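`C[C:7]1=[CH:8][C:2](=O)[C@@H:5]1C1CCC1`

C5 carries a cyclobutyl group and one hydrogen, and C7, its neighbour in the ring, carries a methyl group. C8 bears one hydrogen, and C2 is a carbonyl carbon, double-bonded to its oxygen. These four carbons make up a four-membered ring, written with its labels as `C[C:7]1=[CH:8][C:2](=O)[C@@H:5]1C1CCC1`. Going round the ring, C7 and C8 are joined by a double bond, while the links from C8 to C2, from C2 to C5 and from C5 back to C7 are single bonds. The reactant is therefore a cyclic unsaturated ketone, with C5 as the one saturated atom of that ring and the one stereocentre of the molecule. The cyclobutyl group has a four-membered ring of its own, attached to C5 by a single bond, and none of its bonds is among those that change.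

In this step, the ring bond C2-C5 breaks, C2-C8 rises to a double bond, C7-C5 rises to a double bond, and C8-C7 drops to a single bond. The product is the open-chain compound `C/[C:7]([CH:8]=[C:2]=O)=[CH:5]/C1CCC1`, and every hydrogen and substituent stays on the carbon that held it in the reactant. C7 keeps the methyl group and is now an alkene carbon bonded to C8 and C5. C5 keeps its hydrogen and the cyclobutyl group, and it stands at one end of the chain as the other alkene carbon. At the far end lies a ketene unit, in which C2 has double bonds to C8 and to the oxygen. In the product as drawn, the methyl group and the cyclobutyl group lie trans to each other across the double bond between C7 and C5.

A card of this reaction's class is counted over 35 reactions that we have computed ourselves, each with a path that joins its two ends; each is, as drawn, an electrocyclic ring opening of a cyclobutenone to a vinylketene; all of them lie outside the larger kinds of reactant in this class, and have an alkyl group as their varied group. At ωB97M-V/def2-TZVP//B3LYP-D3(BJ)/def2-SVP in the gas phase, all energies are electronic; a barrier counts from the minimum at the reactant end of the path. Eight of ten barriers of the card lie between 25.5 kcal/mol and 37.3 kcal/mol; the median is 31.8 kcal/mol. The card's test on itself: each member is left out in turn and given the median of the others; the mean absolute error is 3.9 kcal/mol, and 34% of the estimates lie within two kcal/mol. Left out in its turn, this reaction is given 32.0 kcal/mol. The barrier from the calculation itself is 31.1 kcal/mol. That lies inside the span of the card's middle eight tenths. At 0.9 kcal/mol too high, the estimate's miss is smaller than the card's mean error of 3.9 kcal/mol. At the saddle point, for C2-C5 the card's middle eight tenths run from 2.10 Å to 2.17 Å, the card's estimate is 2.12 Å, the calculated length 2.12 Å. As judged by how far its bonds have changed, the saddle point is central.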